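Start with the groups you can read off the drawing: `O=[C:8]=[CH:1]F.CCC(C)=[C:2]=[O:5]>>CC/C(C)=[C:2]1\[C@@H:1](F)[C:8](=O)[O:5]1`. The step drawn here, read from left to right, is a [2+2] cycloaddition of two ketenes to a 4-alkylidene beta-lactone (the diketene type).

What sits on the reacting atoms? In the fluorinated ketene, C1 carries one fluorine and one hydrogen and is double-bonded to C8. C8 is the middle carbon of that ketene, and it has its own oxygen, which keeps its double bond to C8 on both sides of the arrow. In the other ketene, C2 is the middle carbon. It is double-bonded on one side to O5 and on the other to a carbon that bears an ethyl group and a methyl group. That substituted carbon has no label, and its double bond to C2 also stands on both sides of the arrow.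

Which bonds change, then? Four labelled atoms take part, two from each ketene. Two bonds form: C1-C2 and C8-O5. Look at what each of them joins. Each new bond links the middle carbon of one ketene to an end atom of the other: C2 to C1, and C8 to O5. And what happens to the double bonds at these atoms? C1-C8 drops to a single bond, and C2-O5 drops to a single bond. You can see that the two ketenes play different parts: the fluorinated one reacts across its carbon-carbon double bond, the other across its carbon-oxygen double bond.

What is new in the product? It has a four-membered ring of three carbons and one oxygen. C1 is now a ring carbon with fluorine and hydrogen, drawn with a defined configuration. C8 is a ring carbonyl carbon bonded to O5, and C2 carries the double bond out of the ring to the carbon with the ethyl and methyl groups.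

Counted from the separated molecules; in this class two molecules meet at the saddle point; all at B3LYP-D3(BJ)/def2-SVP, geometries and harmonic frequencies too, as ideal gases at 298.15 K and 1 atm each. A Gibbs free energy of activation adds to the electronic barrier the changes in zero-point energy, thermal enthalpy and, times minus the temperature, entropy. 11.9 kcal/mol in electronic energy, 25.4 kcal/mol in free energy: a correction of +13.5 kcal/mol. The entropy term alone comes to +12.9 kcal/mol: at the saddle point two molecules move as one unit, and free motion has turned into vibration. Four in five of 272 counted reactions of the class show a correction from +13.1 kcal/mol to +14.9 kcal/mol, median +14.0 kcal/mol; here it lies inside that range. Adding 14.0 kcal/mol to the electronic barrier of each of these reactions gave the one in free energy to within 0.9 kcal/mol in at least four cases in five: the margin to keep. Here: 25.9 kcal/mol by the sum, 25.4 kcal/mol by the calculation: 0.5 kcal/mol apart, inside the margin.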